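When `C=C(Cl)C=O` meets `C=C(C)c1ccccc1`, which carbon of the second molecule ends up bonded to oxygen?

Let us begin with the drawings and leave the calculation for later. With labels on the reacting atoms, the two molecules are `Cl[C:8](=[CH2:3])[CH:6]=[O:1]` and `C[C:2](c1ccccc1)=[CH2:5]`. The chlorine-bearing molecule has a double bond between C3 and C8, another between C6 and O1, and a single bond linking C8 to C6, with the chlorine on C8. That chain of four atoms is the diene, with C3 at one end and O1 at the other. The other molecule has one double bond, between C2 and C5. C2 carries the methyl and the phenyl group, and C5 is a methylene end.

A ring of six atoms closes when each end of the diene takes one end of that double bond, and there are two ways to pair them. One pairing joins C3 to C2 and O1 to C5: C3-C2 forms and O1-C5 forms, and the substituted carbon stands at the beta-carbon, as in `C[C@@:2]1(c2ccccc2)[CH2:5][O:1][CH:6]=[C:8](Cl)[CH2:3]1`. The other pairing joins C3 to C5 and O1 to C2: C3-C5 forms and O1-C2 forms, and the substituted carbon stands at oxygen, as in `C[C@:2]1(c2ccccc2)[CH2:5][CH2:3][C:8](Cl)=[CH:6][O:1]1`. Each pairing comes in an exo and an endo form, which gives four paths to follow. Endo and exo go by the alkene's methyl group here, and not by its aryl group. On each of them C3-C8 drops to a single bond, C6-O1 drops to a single bond, C2-C5 drops to a single bond, and C8-C6 rises to a double bond.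

Three things are open. How far have the new bonds come at each transition state? How high is each barrier? And what goes along with the barrier?

One note on the bonds before we walk the paths: the bond orders are of Wiberg's kind, in the IAO basis, at B3LYP-D3(BJ)/def2-SVP.

Take the exo substituted carbon at beta-carbon path. Its optimised structure shows 2.12 Å for C3-C2 and 2.00 Å for O1-C5 at the transition state of the exo substituted carbon at beta-carbon path, along with a synchronicity of 0.98 at the transition state of the exo substituted carbon at beta-carbon path. At this geometry, the two forming bonds have made 43% of their change in bond order on average at the transition state of the exo substituted carbon at beta-carbon path, and the transition state of the exo substituted carbon at beta-carbon path is central.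

Now the other pairing, in its endo form. The endo substituted carbon at oxygen path has 1.93 Å for C3-C5 and 2.67 Å for O1-C2 at the transition state of the endo substituted carbon at oxygen path, with a synchronicity of 0.38 at the transition state of the endo substituted carbon at oxygen path. Which of the two new bonds has come further here? At the transition state of the endo substituted carbon at oxygen path, O1-C2 is less advanced than C3-C5. Over the pair of bonds, the two forming bonds have made 32% of their change in bond order on average at the transition state of the endo substituted carbon at oxygen path, and the transition state of the endo substituted carbon at oxygen path is early.

The exo form of that pairing comes with 1.92 Å for C3-C5 and 2.74 Å for O1-C2 at the transition state of the exo substituted carbon at oxygen path and a synchronicity of 0.33 at the transition state of the exo substituted carbon at oxygen path. Put that question to it again, and at the transition state of the exo substituted carbon at oxygen path, C3-C5 is further along than O1-C2. Here the two forming bonds have made 32% of their change in bond order on average at the transition state of the exo substituted carbon at oxygen path, and the transition state of the exo substituted carbon at oxygen path is early.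

There remains the endo substituted carbon at beta-carbon path, with 2.11 Å for C3-C2 and 2.01 Å for O1-C5 at the transition state of the endo substituted carbon at beta-carbon path and a synchronicity of 0.96 at the transition state of the endo substituted carbon at beta-carbon path. In this structure, the two forming bonds have made 43% of their change in bond order on average at the transition state of the endo substituted carbon at beta-carbon path, and the transition state of the endo substituted carbon at beta-carbon path is central.

Now for the heights, where your question gets its answer. What follows is electronic energy at ωB97M-V/def2-TZVP on geometries from B3LYP-D3(BJ)/def2-SVP in the gas phase, with each barrier counted from the separated molecules, wherever nothing else is named. Over the four paths, in rising order of the barrier in electronic energy above the separated molecules at ωB97M-V/def2-TZVP//B3LYP-D3(BJ)/def2-SVP in the gas phase: the exo substituted carbon at oxygen path, 16.0 kcal/mol; the endo substituted carbon at oxygen path, 19.2 kcal/mol; the exo substituted carbon at beta-carbon path, 25.7 kcal/mol, and the endo substituted carbon at beta-carbon path, 26.1 kcal/mol, about the same.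

Look at the two paths that put the substituted carbon at oxygen: the barrier in electronic energy above the separated molecules at ωB97M-V/def2-TZVP//B3LYP-D3(BJ)/def2-SVP in the gas phase of the exo substituted carbon at oxygen path lies 3.2 kcal/mol below that of the endo substituted carbon at oxygen path. For that pair, the exo substituted carbon at oxygen path is favoured over the endo substituted carbon at oxygen path, of the paths computed. Across the two pairings, the barrier in electronic energy above the separated molecules at ωB97M-V/def2-TZVP//B3LYP-D3(BJ)/def2-SVP in the gas phase of the exo substituted carbon at beta-carbon path lies 9.7 kcal/mol above that of the exo substituted carbon at oxygen path. In the same way, the barrier in electronic energy above the separated molecules at ωB97M-V/def2-TZVP//B3LYP-D3(BJ)/def2-SVP in the gas phase of the endo substituted carbon at beta-carbon path lies 10.1 kcal/mol above that of the exo substituted carbon at oxygen path.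

Does the share of bond change made at the transition state go along with the barrier here?

Among the four paths, in every pair that differs in both, the lower barrier in electronic energy above the separated molecules at ωB97M-V/def2-TZVP//B3LYP-D3(BJ)/def2-SVP in the gas phase goes with the smaller mean share of their change in bond order that the two forming bonds have made at the transition state; in one further pair the barrier differs though that share does not.

Next come the products. Turning to them, in rising order of the reaction energy in electronic energy between the separate, relaxed molecules of the two sides at ωB97M-V/def2-TZVP//B3LYP-D3(BJ)/def2-SVP in the gas phase: the endo substituted carbon at oxygen path, -34.2 kcal/mol, and the exo substituted carbon at oxygen path, -34.2 kcal/mol, about the same; the endo substituted carbon at beta-carbon path, -29.4 kcal/mol, and the exo substituted carbon at beta-carbon path, -28.9 kcal/mol, about the same.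

Does the reaction energy go along with the barrier here?

Among the four paths, in every pair that differs in both, the lower barrier in electronic energy above the separated molecules at ωB97M-V/def2-TZVP//B3LYP-D3(BJ)/def2-SVP in the gas phase goes with the lower reaction energy between the separate, relaxed molecules of the two sides; in one further pair the barrier differs though the reaction energy does not.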